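`F/[C:4](=[CH:1]\COC[CH:9]=[CH2:5])[CH:6]=[CH2:8]`

Two bonds have to be made in this step, C1-C9 and C8-C5, and the reaction as drawn is `F/[C:4](=[CH:1]\COC[CH:9]=[CH2:5])[CH:6]=[CH2:8]>>F[C:4]1=[CH:6][CH2:8][CH2:5][C@@H:9]2COC[C@@H:1]21`. No bond breaks outright. C1-C4, C6-C8 and C9-C5 are double bonds on the left, and each drops to a single bond, while C4-C6 rises to a double bond.

The step drawn here, read from left to right, is an intramolecular Diels-Alder reaction.

The reactant `[CH2:5]=[CH:9]COC/[CH:1]=[C:4](\F)[CH:6]=[CH2:8]` holds both partners in one chain. The four carbons C1, C4, C6 and C8 make up the diene, and the fluorine atom sits on C4. C9 and C5 carry the other double bond. Two methylene groups with one oxygen atom between them link C1 to C9. C8 and C5 are both terminal methylene carbons.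

The product `F[C:4]1=[CH:6][CH2:8][CH2:5][C@@H:9]2COC[C@H:1]12` has a six-membered carbon ring fused to a five-membered ring that holds the oxygen atom. C1-C9 is the bond shared by both rings, and C1 and C9 each keep one hydrogen. C4 and C6 now carry the double bond of the carbon ring, with the fluorine atom still on C4.

To follow the path, the terms for its energies and bonds have to be fixed. Unless something else is named, barriers are counted from the minimum at the reactant end of the path and given in electronic energy, in the gas phase, at B3LYP-D3(BJ)/def2-SVP. The bond orders are of Wiberg's kind, in the IAO basis.

How far apart do C1 and C9 stand, and C8 and C5, on the reactant side of the path? 2% into the stretch of the path in which the bonds change, the electronic energy at B3LYP-D3(BJ)/def2-SVP in the gas phase stands at 7.9 kcal/mol above the minimum at the reactant end of the path; C1-C9 is 2.67 Å long (bond order 0.05), C8-C5 is 2.71 Å long (0.06).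

Where does the transition state lie? The transition state is reached at 44% of the stretch of the path in which the bonds change.

How high is it? The climb to that point comes to a barrier of 17.9 kcal/mol at B3LYP-D3(BJ)/def2-SVP in the gas phase, in electronic energy, above the minimum at the reactant end of the path. Beside it stands a barrier of 23.1 kcal/mol at ωB97M-V/def2-TZVP//B3LYP-D3(BJ)/def2-SVP in the gas phase, in electronic energy, above the minimum at the reactant end of the path.

How far have the two forming bonds, C1-C9 and C8-C5, come at that point? At the transition state the two forming bonds stand, on average, at 35% of their change in bond order; under 40% counts as early and over 60% as late, so it is early; the per cent of the stretch measures something else, the place on the way. The ring fusion at the transition state is cis. The path has a single stage.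

How long are C1-C9 and C8-C5 towards the product side of the path? 99% into the stretch of the path in which the bonds change, the electronic energy at B3LYP-D3(BJ)/def2-SVP in the gas phase stands at 26.0 kcal/mol below the minimum at the reactant end of the path; C1-C9 is 1.71 Å long (bond order 0.90), C8-C5 is 1.60 Å long (0.98). At 99% of that stretch the path is not yet at its end: the energy there lies 15.6 kcal/mol above the minimum at the product end of the path. For the step as drawn, the calculation gives a reaction energy of -41.6 kcal/mol at B3LYP-D3(BJ)/def2-SVP in the gas phase, in electronic energy, between the minima at the two ends of the path.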